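Take a look at this step with me: `CC(=O)[CH:8]=[N+:7]=[N-:9].CCO[C:4]1=[CH:1]CCC1>>CCO[C@@:4]12CCC[C@@H:1]1[N:9]=[N:7][C@@H:8]2C(C)=O`. The forecaster thought that the ring double bond would be electron-rich and nucleophilic at C1.

The step drawn here, read from left to right, is a 1,3-dipolar cycloaddition of a diazo compound to an alkene.

Partner A is `CC(=O)[CH:8]=[N+:7]=[N-:9]`, which bears N7, C8 and N9, and partner B is `CCO[C:4]1=[CH:1]CCC1`, which bears C1 and C4.

You can read the rest off the drawing. Two new bonds form, C8-C4 and N9-C1, and C4-C1 and C8-N7 each drop to a single bond. The product holds a new ring of five atoms: C4, C1, N9, N7 and C8. C4 bears the ethoxy group and C8 bears the acetyl group.

What about the other end of the pairing? The forecaster argued that the acetyl group would withdraw electron density and make N9 the electrophilic end of partner A. It reasoned that N9 would reach for C1 and that C8 would be brought toward C4.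

How long should the new bonds be at the transition state? The forecaster expected C8-C4 to stay the longer of the two because the ethoxy oxygen would stabilize the positive charge building on C4. It expected N9-C1 to be the advanced bond.

And how high should the climb be? The forecaster reasoned that building a quaternary centre at C4 and fusing two five-membered rings would add to the cost.

What should the transition state look like? It concluded that one advanced bond and one long bond would make a central transition state.

Now let us open the calculation and take these questions in turn. What kind of path do you get? The path runs in one stage, and the saddle point has a single imaginary frequency of 464i cm-1.

How long are the new bonds there? The optimised structure has C8-C4 at 2.30 Å at the transition state. The forecast of 2.45 Å for C8-C4 came out 0.15 Å too long, which counts as a hit.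

At the nitrogen end you find N9-C1 at 2.08 Å. The forecast of 2.15 Å for N9-C1 came out 0.07 Å too long, which counts as a hit.

For scale, the finished ring has C8-C4 at 1.57 Å at the product end of the path and N9-C1 at 1.48 Å.

Lengths are one measure, and you also want a count of electrons between the atoms. Here is the convention for that count: the bond orders are of Wiberg's kind, in the IAO basis and the charges are IAO charges, at B3LYP-D3(BJ)/def2-SVP.

How far have the two new bonds come, then? They carry a bond order of 0.33 for C8-C4 at the transition state and a bond order of 0.41 for N9-C1. Bonds of the starting framework show a bond order of 1.17 for C8-N7, a bond order of 1.37 for C4-C1 and a bond order of 2.26 for N7-N9.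

Put each new bond on a scale from reactant to product. C8-C4 stands at 35% of its change in bond order, and N9-C1 stands at 42% of its change in bond order. On average the two forming bonds stand at 39% of their change in bond order. The blind forecast that the transition state would be central does not hold: this is an early transition state.

Now we turn to energies, and you need the convention for those too. Unless the sentence names something else, read every energy as electronic energy at ωB97M-V/def2-TZVP on geometries from B3LYP-D3(BJ)/def2-SVP in the gas phase and every barrier as measured from the complex of the two partners.

Which pair of frontier orbitals should you look at? The gap from the HOMO of partner A to the LUMO of partner B at B3LYP-D3(BJ)/def2-SVP, 8.0 eV, is larger than the gap from the HOMO of partner B to the LUMO of partner A at B3LYP-D3(BJ)/def2-SVP, 3.8 eV.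

Which way does charge move between the partners? Partner B has given up 0.09 e of charge at the transition state, and partner A has taken up 0.09 e of charge at the transition state.

Where does the whole step end up? The path closes with a reaction energy of -17.7 kcal/mol at ωB97M-V/def2-TZVP//B3LYP-D3(BJ)/def2-SVP in the gas phase, in electronic energy, between the minima at the two ends of the path.

What does it cost to bend the two partners into their saddle-point shapes, and what comes back from their contact? The 29.6 kcal/mol of electronic energy to distort partner A, the 12.5 kcal/mol of electronic energy to distort partner B and the electronic interaction energy of -24.0 kcal/mol between them add up to the barrier of 18.1 kcal/mol in electronic energy above the separated molecules at B3LYP-D3(BJ)/def2-SVP in the gas phase.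

That leaves the climb from the complex, the question you met in the forecast. The calculation arrives at a barrier of 31.1 kcal/mol at ωB97M-V/def2-TZVP//B3LYP-D3(BJ)/def2-SVP in the gas phase, in electronic energy, above the complex of the two partners. The blind forecast of 17.0 kcal/mol for the barrier in electronic energy above the complex of the two partners at ωB97M-V/def2-TZVP//B3LYP-D3(BJ)/def2-SVP in the gas phase came out 14.1 kcal/mol too low.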